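The nitroso group of this molecule stands on a carbon that also bears a methyl group, and next to that carbon lies an imine carbon with a vinyl group: `[H]/N=[C:9](\C=C)[CH:2](C)[N:6]=[O:1]>>[H]/N=[C:9](C=C)/[N+:6]([O-:1])=[CH:2]/C`. The steps classed with this one are steps that start from one molecule, taken from a public data set and computed anew; they share one pattern of bonds with it: a carbon-nitrogen bond forms, a carbon-carbon bond breaks, a carbon-nitrogen single bond becomes a double bond and a nitrogen-oxygen double bond becomes a single bond. The class takes in which changing bonds share an atom and leaves out all else in a structure; in size the members go up to 8 non-hydrogen atoms. In the reactant `[H]/N=[C:9](\C=C)[CH:2](C)[N:6]=[O:1]`, C2 is the carbon with the methyl group and one hydrogen, N6 and O1 are the nitrogen and oxygen of the nitroso group, and C9 is the imine carbon, whose imine nitrogen bears a hydrogen. The reactant carries no formal charges, and C9 and N6 share no bond: they are linked only through C2. In this step C2-C9 breaks and C9-N6 forms. N6-O1 drops to a single bond, and C2-N6 rises to a double bond. At the saddle point C2, N6 and C9 form a ring of three atoms, and O1 lies outside it. The product `[H]/N=[C:9](C=C)/[N+:6]([O-:1])=[CH:2]/C` is a nitrone. Its new bonds are the link from N6 to the imine carbon C9 and the double bond from N6 to C2. N6 now bears a formal positive charge and O1 a formal negative charge. The two barriers are taken from the minimum at the reactant end of the path; one level serves throughout, B3LYP-D3(BJ)/def2-SVP in the gas phase, for geometries and harmonic frequencies too; in this class one molecule passes through the saddle point. At absolute zero the vibrations still hold energy, the zero-point energy; its change up to the saddle point corrects the electronic barrier. This step's barrier goes from 40.5 kcal/mol in electronic energy to 38.4 kcal/mol with zero-point energy: by -2.1 kcal/mol. 31 of this class's steps give a median correction of -1.7 kcal/mol; their middle four fifths span -2.4 kcal/mol to -1.0 kcal/mol; the step told here lies inside that range. With only the electronic barrier of a further step in hand: take off 1.7 kcal/mol, keep 0.7 kcal/mol as margin; at least four of five counted steps lay inside. For this step the median correction gives 38.8 kcal/mol, the computed barrier 38.4 kcal/mol: a gap of 0.4 kcal/mol, inside the margin.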